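The bonds to make and break, read off by label from the drawn reaction: `COC(=O)C[N+:4](=[CH2:3])[O-:7].C[C:6]([N+](=O)[O-])=[CH2:1]>>COC(=O)C[N:4]1[CH2:3][C@:6](C)([N+](=O)[O-])[CH2:1][O:7]1`. As drawn, from left to right, this step is a 1,3-dipolar cycloaddition of a nitrone to an alkene. Two bonds form, C3-C6 and O7-C1. C3-N4 drops to a single bond and C6-C1 drops to a single bond. No atom leaves either partner.

The nitrone is `[CH2:3]=[N+:4]([O-:7])CC(=O)OC`. N4 carries a formal plus charge, a double bond to the methylene carbon C3, a single bond to O7, which carries the formal minus charge, and a third substituent, a methylene group leading to a methyl ester. The alkene is `[CH2:1]=[C:6](C)[N+](=O)[O-]`. Its two carbons are C1, a bare methylene end with two hydrogens, and C6, which bears a methyl group and a nitro group and has no hydrogen. The N4-O7 link is drawn as a single bond on both sides of the arrow. C3 and O7 are the two end atoms of the nitrone unit, with N4 between them. The pairing as drawn joins C3 to the substituted alkene carbon C6, and O7 to the methylene end C1.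

The product is `COC(=O)C[N:4]1[CH2:3][C@:6](C)([N+](=O)[O-])[CH2:1][O:7]1`. What is new in it is a five-membered ring that runs N4, C3, C6, C1, O7 and back to N4. The formal charges on N4 and O7 are gone, and N4 is a neutral ring nitrogen bearing the ester side chain. C6 is now a quaternary stereocentre, drawn as one configuration, with its methyl and nitro groups and two ring bonds. C1 is a ring methylene bound to oxygen.

At the saddle point the reacting atoms form a ring of five atoms, and the transition state is endo.

Geometries from B3LYP-D3(BJ)/def2-SVP; on them electronic energies in the gas phase, barriers from the complex of the two partners. From the separated molecules this step's barrier at B3LYP-D3(BJ)/def2-SVP reads -1.8 kcal/mol: the minus sign means that the saddle point lies below them; they first bind to a complex 12.0 kcal/mol below them, and from that complex the barriers here are counted. The depth of the complex is no sharp number here: in a double-zeta basis close partners borrow each other's basis functions, and that lowers both the complex and the transition state by a few kcal/mol against the separated molecules. This step's barrier is 10.2 kcal/mol at B3LYP-D3(BJ)/def2-SVP and 12.8 kcal/mol at B3LYP-D3(BJ)/def2-TZVP: it moves by +2.6 kcal/mol. Among the 386 steps of its class computed alike the median move is +2.5 kcal/mol; between +1.7 kcal/mol and +3.1 kcal/mol lie eight of ten: this step lies inside that span. A next step of this class computed alike: its barrier at B3LYP-D3(BJ)/def2-SVP plus the class's median, give or take 0.8 kcal/mol, is what to expect at B3LYP-D3(BJ)/def2-TZVP: it held in eight of ten or more of these steps. On this step itself 10.2 kcal/mol with the median added gives 12.7 kcal/mol, 0.1 kcal/mol from the 12.8 kcal/mol at B3LYP-D3(BJ)/def2-TZVP: within that allowance; without the median added the miss is 2.6 kcal/mol; this step is itself among the 386 steps counted.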